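A: The forecaster had the two structures, the bonds that change, the level, the medium and the question asked. It saw no number of the calculation. The drawing in front of it was this: `Cc1ccc([C@@H:6](C)/[CH:9]=[CH:7]\[CH:1]=[CH2:8])cc1>>Cc1ccc(/[C:6](C)=[CH:9]\[CH:7]=[CH:1]/[CH3:8])cc1`

B: Walk me along the left side. Where does H6 start?

A: H6 sits on C6, a saturated carbon that also carries a methyl group and a para-tolyl ring. C6 is joined to C9, and from C9 the chain runs through C7 and C1 to the end carbon C8. On this side the double bonds are C9-C7 and C1-C8.

B: And the right side?

A: The former H6 stands on C8, which has become a methyl carbon. H6-C8 forms and H6-C6 breaks. C6-C9 rises to a double bond, and C7-C1 rises to a double bond. C9-C7 drops to a single bond, and C1-C8 drops to a single bond.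

B: What do we call that?

A: As drawn, from left to right, this step is a [1,5]-sigmatropic hydrogen shift.

B: What did the forecaster make of C6?

A: The forecaster reasoned that C6 would develop partial radical or positive character on the way to the transition state. It thought the ring and the methyl group would stabilise that character and lower the barrier against an unsubstituted pentadiene.

B: Anything else on the barrier?

A: It expected the gain in conjugation to trim the barrier further.

B: And the place of the transition state along the path?

A: The forecaster judged the product to be the more stable side, since the new double bond at C6 would be trisubstituted and conjugated with the ring. A step that releases energy from a stabilised carbon should have its transition state displaced toward the reactant. The breaking bond should then be stretched less than the forming bond, and the forecaster expected H6 to stay clearly closer to C6. The forecaster concluded that the transition state would be early.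

B: Take the lengths first. What happens to H6-C6?

A: The path opens with H6-C6 measuring 1.10 Å at the reactant end of the path, and the transition state has H6-C6 measuring 1.45 Å at the transition state. The forecast of 1.38 Å for H6-C6 turned out 0.07 Å too short, which counts as a hit.

B: Now the other bond to H6.

A: The path ends with H6-C8 measuring 1.10 Å at the product end of the path, and the transition state has H6-C8 measuring 1.45 Å at the transition state. The forecast of 1.50 Å for H6-C8 turned out 0.05 Å too long, which counts as a hit.

B: Lengths are one measure. What about the electrons shared in those two bonds?

A: The bond orders are of Wiberg's kind, in the IAO basis and the charges are IAO charges, at B3LYP-D3(BJ)/def2-SVP. The computed saddle point carries a bond order of 0.45 for H6-C6 at the transition state and a bond order of 0.46 for H6-C8. H6-C6 has made 52% of its change in bond order, and H6-C8 has made 47% of its change in bond order. On average the two forming and breaking bonds stand at 50% of their change in bond order.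

B: Where does that put the transition state?

A: The blind forecast that the transition state would be early does not hold: the transition state is central.

B: How do the two bonds to H6 compare there?

A: H6-C8 at the transition state, 1.45 Å, and H6-C6, 1.45 Å, are about the same. At the transition state, H6-C6 and H6-C8 are about equally far along, with a synchronicity of 0.96 at the transition state.

B: And the vibration that carries H6 across?

A: The saddle point has a single imaginary frequency of 1535i cm-1. H6-C6 makes up 52% of the stretching of the two forming and breaking bonds in the imaginary mode, and H6-C8 makes up 48% of the stretching of the two forming and breaking bonds in the imaginary mode.

B: Does the change come in one go along the path?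

A: Along the path H6-C6 and H6-C8 change together, and along the path the bonds change in one stage.

B: What about the chain between the two carbons?

A: The two chain bonds that end up double show a bond order of 1.29 for C6-C9 at the transition state and a bond order of 1.41 for C7-C1. The two that end up single show a bond order of 1.51 for C9-C7 and a bond order of 1.42 for C1-C8.

B: Then the energies.

A: Unless something else is named, an energy here is an electronic energy at ωB97M-V/def2-TZVP on geometries from B3LYP-D3(BJ)/def2-SVP in the gas phase and a barrier is counted from the reactant at its lowest located minimum. For the whole step the calculation gives a -5.1 kcal/mol reaction energy between the reactant and the product, each at its lowest located minimum, in electronic energy at ωB97M-V/def2-TZVP//B3LYP-D3(BJ)/def2-SVP in the gas phase.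

B: How much does a continuum medium move the barrier?

A: The barrier, counted from the reactant at its lowest located minimum, moves by 0.9 kcal/mol on the way from the gas phase into the SMD (solvation model based on density) continuum model of acetonitrile, at B3LYP-D3(BJ)/def2-SVP, in electronic energy: the two values count as about the same. The barrier, counted from the reactant at its lowest located minimum, moves by 0.5 kcal/mol on the way from the gas phase into the SMD (solvation model based on density) continuum model of toluene, at B3LYP-D3(BJ)/def2-SVP, in electronic energy: the two values count as about the same.

B: And how high is the barrier itself, across the functionals?

A: One set of structures, the saddle point and the minima on both sides as optimised at B3LYP-D3(BJ)/def2-SVP, gives a barrier in electronic energy above the reactant at its lowest located minimum in the gas phase of 33.3 kcal/mol at B3LYP-D3(BJ)/def2-SVP, 34.9 kcal/mol at B3LYP-D3(BJ)/def2-TZVP, 37.0 kcal/mol at M06-2X/6-311+G(d,p), 37.5 kcal/mol at ωB97X-D/def2-TZVP and 37.6 kcal/mol at ωB97M-V/def2-TZVP. The blind forecast of 31.0 kcal/mol for the barrier in electronic energy above the reactant at its lowest located minimum at ωB97M-V/def2-TZVP//B3LYP-D3(BJ)/def2-SVP in the gas phase turned out 6.6 kcal/mol too low.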